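What happens to the bonds in the step `[H]/N=[CH:9]\[C:8](=O)O.OCC[NH2:2]>>[H]/N=[CH:9]\[NH:2]CCO.O=[CH:8]O`? The ring of atoms in which the bonds change has four members at the saddle point: N2, H2, C8 and C9. Sorted by what happens to the bonds, this step stands with steps that start from two molecules, from a public data set, recomputed at one level, in which likewise a carbon-hydrogen bond forms, a carbon-nitrogen bond forms, a carbon-carbon bond breaks and a hydrogen-nitrogen bond breaks. The class takes in which changing bonds share an atom and leaves out all else in a structure; in size the members go up to 10 non-hydrogen atoms.

One reactant joins an imine and a carboxylic acid in a molecule of two carbons. C8 is the carboxylic acid carbon and carries a carbonyl oxygen and a hydroxyl group. C9 is the imine carbon: it carries one hydrogen and a double bond to a nitrogen that bears a hydrogen of its own. The other reactant is an amino alcohol. N2 is its primary amine nitrogen, bearing H2 and a second hydrogen, and a chain of two carbons links N2 to the hydroxyl group. C8-C9 breaks, which parts the carboxylic acid carbon from the imine carbon, and N2-H2 breaks, which takes one hydrogen from the amine. The new bonds are N2-C9 and H2-C8. C9 now bears two nitrogens and its hydrogen, and N2 bears C9, the chain and one hydrogen. C8 bears the former H2 and its two oxygens in the other product, formic acid.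

One level throughout, B3LYP-D3(BJ)/def2-SVP, geometries and harmonic frequencies included; 298.15 K, ideal gases at 1 atm each; in this class two molecules meet at the saddle point; each barrier is taken from the separated molecules. To the electronic barrier are added the changes in zero-point energy and thermal enthalpy and the entropy term, which is minus the temperature times the change in entropy. A correction of +11.0 kcal/mol leads from this step's barrier of 68.7 kcal/mol in electronic energy to 79.7 kcal/mol in free energy. Two molecules become one unit at the saddle point, so free motion turns into vibration: the entropy term alone comes to +12.0 kcal/mol. Four in five of 88 counted steps of the class show a correction from +8.3 kcal/mol to +11.2 kcal/mol, median +9.7 kcal/mol; this step's correction lies inside that range. The rule to carry over: electronic barrier plus 9.7 kcal/mol gives the barrier in free energy, within 1.5 kcal/mol for at least four in five counted steps. Checked on this step itself: 78.4 kcal/mol from the rule, 79.7 kcal/mol from the calculation, a distance of 1.3 kcal/mol, inside the margin.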